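Notes to self, groups first: in `C[Se:6]c1ccncc1.C[C:2](=[O:7])[O:5][OH:4]>>C[Se@@:6](c1ccncc1)=[O:4].C[C:2]([OH:7])=[O:5]`, Se6 carries a methyl group and a pyridine ring, bonded through the ring carbon para to the ring nitrogen, and in the other molecule C2 carries a methyl group, O7 by a double bond and O5 by a single bond, with O5 bonded on to O4 and O4 bonded to H4.

As drawn, from left to right, this step is an oxidation of a selenide to the selenoxide by a peracid.

Left side, then: Se6 in the selenide has two bonds and no oxygen on it, and the peracid holds the one oxygen-oxygen link in the drawing, O4-O5. Right side, also two molecules. In the selenoxide, O4 sits on Se6 by a double bond as drawn, and Se6 has three substituents with a configuration drawn at it, which the selenide lacks. The other product is acetic acid: C2 has O5 as its double-bonded oxygen and O7 as its hydroxyl oxygen, with the former H4 on O7. New on the product side are Se6-O4 and H4-O7. Gone are O4-H4 and O4-O5. C2-O7 drops to a single bond, and O5-C2 rises to a double bond.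

Reaction energies are differences between the separate, relaxed molecules of the two sides; the geometries come from B3LYP-D3(BJ)/def2-SVP and stay the same at both levels; the comparison is of electronic energies in the gas phase. This step's reaction energy reads -22.4 kcal/mol at B3LYP-D3(BJ)/def2-SVP and -29.5 kcal/mol at B3LYP-D3(BJ)/def2-TZVP: the reaction energy shifts by -7.1 kcal/mol. Over 36 counted steps of this class, the median shift is -7.0 kcal/mol, with eight of ten between -7.6 kcal/mol and -5.9 kcal/mol; this step, one of those counted, lies inside that span. For a further step in this class, its reaction energy at B3LYP-D3(BJ)/def2-SVP less 7.0 kcal/mol stands for the one at B3LYP-D3(BJ)/def2-TZVP, with a margin of 1.1 kcal/mol (how far that span reaches from its median); that margin is on the change of level alone. On this step: -22.4 kcal/mol less 7.0 kcal/mol gives -29.4 kcal/mol, where B3LYP-D3(BJ)/def2-TZVP gives -29.5 kcal/mol, 0.1 kcal/mol away, inside the margin.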